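The question is which bonds change in the step `c1(/N=C2/c3ccccc3C(=O)C(=C2)OC[C:7]#[CH:6])ccc(cc1)C(=O)C.c1(OC)ccc(cc1)[N:1]=[N+:8]=[N-:9]>>c1cc(ccc1OC)-[n:1]1[c:7](COC2=C/C(c3c(C2=O)cccc3)=N\c2ccc(C(=O)C)cc2)[cH:6][n:9][n:8]1`, what its transition state looks like and how high its barrier is.

In the substrate, C6 is the terminal alkyne carbon and carries one hydrogen. Its neighbour C7 carries a methylene group, and an ether oxygen joins that methylene to the remainder of the molecule. This remainder is a six-membered ring fused to a benzene ring, and it bears a ketone and an imine. The imine nitrogen carries a benzene ring with a para acetyl group. In the anisyl azide, N1 is bonded to the benzene ring, which has a para methoxy group. N8 is the central nitrogen and carries the formal positive charge, and N9 is the terminal nitrogen and carries the formal negative one.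

Two bonds form, C6-N9 and C7-N1. In the product, C7 bears the methylene group and N1 bears the anisyl ring, so these two substituents stand on neighbouring ring atoms. The product contains a new five-membered ring.

The drawing shows a cycloaddition of an azide to a terminal alkyne that gives the 1,5-triazole. Both geometries and energies come from a neural network potential named OrbMol v2. The potential imitates ωB97M-V with def2-TZVPD. Energies and geometries both carry a correction from a small network trained on related steps at the potential's target DFT level.

Which of the two new bonds is the shorter at the transition state? C6-N9 in the transition structure, 2.08 Å, is shorter than C7-N1, 2.16 Å. The product has a C6-N9 separation of 1.36 Å at the product end and C7-N1 measuring 1.36 Å at the product end of the path.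

How far have the bonds changed at the transition state? Bond orders (Wiberg) and charges stem from GFN2-xTB. For the two new bonds, the saddle point has C6-N9 with a bond order of 0.30 in the transition structure and C7-N1 with a bond order of 0.23. The alkyne unit has C6-C7 with a bond order of 2.57. Within the azide unit, the computed structure shows N1-N8 with a bond order of 1.44 and N8-N9 with a bond order of 2.07.

Which partner gives electrons to the other? The substrate has given up electron density at the transition state, and the anisyl azide has taken up electron density at the saddle point.

How high is the barrier, and where does the step end? The measure is gas-phase electronic energy, from the two partners' complex. The calculation yields a 24.0 kcal/mol barrier. This step has an energy of reaction of -65.6 kcal/mol between the minima at either end. The barrier is counted from one conformer and arrangement of the partners, and a lower one may exist.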